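`C/[CH:1]=[CH:8]/[CH:9]=[CH2:2].O=C1C=C(Cl)C(=O)[CH:4]=[CH:6]1>>C[C@@H:1]1[CH:8]=[CH:9][CH2:2][C@H:4]2C(=O)C(Cl)=CC(=O)[C@@H:6]12`

`F/[CH:1]=[CH:8]/[CH:9]=[CH2:2].O=C1C=C(Cl)C(=O)[CH:4]=[CH:6]1>>O=C1C=C(Cl)C(=O)[C@@H:4]2[CH2:2][CH:9]=[CH:8][C@@H:1](F)[C@H:6]12`

Each of the two reactions drawn here, read from left to right, is a Diels-Alder reaction.

In both the methyl member and the fluoro member, the dienophile is the same chlorinated benzoquinone: a six-membered ring with two carbonyl groups facing each other across the ring and two carbon-carbon double bonds, of which C4-C6 carries only hydrogens and the other carries the chlorine atom. The diene is the chain C1, C8, C9, C2, with double bonds C8-C1 and C2-C9 and a methylene end at C2. In the methyl member the diene is a pentadiene with a methyl group on C1; in the fluoro member it is a fluorobutadiene with a fluorine atom on C1. That group is the one change between the members, and it sits directly on a reacting atom that gains a bond. Two bonds form: C2-C4 and C1-C6. No bond breaks. C4-C6 drops to a single bond, C8-C1 and C2-C9 drop to single bonds, and C9-C8 rises to a double bond. Each product is bicyclic: a new six-membered ring of C1, C8, C9, C2, C4 and C6 is fused at C4-C6 to the original ring, which keeps both carbonyl groups and the chlorine-bearing double bond. The methyl group or fluorine atom stays on C1, next to the ring-fusion carbon C6.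

Electronic energy and the level B3LYP-D3(BJ)/def2-SVP apply to every barrier here; for either member a barrier is the height above the separated molecules; no structure is optimised anew in the solvent model: the geometries are the gas-phase ones; no lower barrier is named where the two lie within 1.0 kcal/mol. Each member's transition state is the exo one; the endo paths are not compared here. The barriers in the gas phase are 6.7 kcal/mol for the methyl member and 10.0 kcal/mol for the fluoro member; the methyl member's is the lower by 3.3 kcal/mol. In a conductor-like polarizable continuum model of toluene, the methyl member has a barrier of 6.6 kcal/mol and the fluoro member one of 9.2 kcal/mol; the methyl member's is the lower by 2.6 kcal/mol. Going from the gas phase to the conductor-like model of toluene, the barrier of the methyl member moves by -0.1 kcal/mol, that of the fluoro member by -0.8 kcal/mol; with its sign, as the fluoro member's barrier less the methyl member's, the gap reads +3.3 kcal/mol and then +2.6 kcal/mol: a move of 0.7 kcal/mol. Among 3,493 counted pairs that 3,736 reactions of the class form, a gap moves by 0.2 kcal/mol in the median where a barrier moves by 0.4 kcal/mol (sizes alone), and by 0.5 kcal/mol or less in eight pairs of ten; 2,041 of the pairs have a gap that is called in the gas phase: in the conductor-like model of toluene the order is kept in 1,891 of these, turned round in none and too close to call in 150; this pair is among those counted. Turning to a further pair of the class, the gap in the conductor-like model of toluene is usually found within 0.5 kcal/mol of the gap in the gas phase; a barrier by itself moves by 0.4 kcal/mol in the median, at least twice as far as a gap (0.2 kcal/mol); the 0.5 kcal/mol comes from the spread of the gaps' moves and says nothing of the error of the continuum model. The gap of this pair moves by 0.7 kcal/mol, which lies beyond the 0.5 kcal/mol that covers eight cases of ten; the methyl member has the lower barrier in the gas phase and in the conductor-like model of toluene alike: the order holds.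

How often such an estimate holds was counted on some computed cases of the class; for further cases it may hold less often.

With the geometries unchanged, a better level, ωB97M-V/def2-TZVP, gives gas-phase barriers of 14.2 kcal/mol for the methyl member and 16.7 kcal/mol for the fluoro member.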